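`C[C:8]#[N+:1][CH-:5][C:4](C1OCCO1)=[CH2:7]`

A methyl group on C8 and a dioxolane ring on C4 are what sit at the reacting atoms of `C[C:8]#[N+:1][CH-:5][C:4](C1OCCO1)=[CH2:7]>>C[C:8]1=[N:1][CH:5]=[C:4](C2OCCO2)[CH2:7]1`. As drawn, from left to right, this step is a 1,5-electrocyclisation of a C-vinyl nitrile ylide.

What does the reactant look like along its chain? Five heavy atoms run in an open chain: C8, N1, C5, C4, C7. C8, at one end, bears the methyl group and is joined to N1 by a triple bond. N1 carries the formal positive charge and is bonded to C5 by a single bond. C5 carries the formal negative charge and one hydrogen, and a single bond joins it to C4. C4 bears no hydrogen: it holds the dioxolane ring through the ring carbon that stands between the two oxygens, and a double bond joins it to C7. C7 is a methylene end with two hydrogens.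

Which atoms meet? The two ends of the chain, C8 and C7. C8-C7 is the new bond, and it closes a ring of five atoms, one of them nitrogen.

What else changes in the bonds? C4-C7 drops to a single bond. C5-C4 rises to a double bond. C8-N1 drops from a triple to a double bond.

What does each reacting atom bear in the product? C8 still bears the methyl group, and C7 is now a ring methylene with its two hydrogens. C5 has its one hydrogen, and C4 has the dioxolane ring, now attached to the new ring. N1 and C5 carry formal charges in the reactant alone, and the product is neutral at both.

Geometries from B3LYP-D3(BJ)/def2-SVP; on them electronic energies in the gas phase, barriers from the reactant at its lowest located minimum. This step's barrier is 12.8 kcal/mol at B3LYP-D3(BJ)/def2-SVP and 10.2 kcal/mol at ωB97M-V/def2-TZVP: it moves by -2.6 kcal/mol. In its class, 65 steps computed alike, the same change comes to -2.7 kcal/mol in the median and to between -3.4 kcal/mol and -2.3 kcal/mol in eight of ten: this step lies inside that span. The barrier at B3LYP-D3(BJ)/def2-SVP with the class's median added came within 0.7 kcal/mol of the barrier at ωB97M-V/def2-TZVP in eight of ten or more of these steps: allow for as much on a next step of the class. For this step too the sum came within the allowance: 10.1 kcal/mol, 0.1 kcal/mol from its barrier at ωB97M-V/def2-TZVP; taken as it is, the barrier at B3LYP-D3(BJ)/def2-SVP misses that at ωB97M-V/def2-TZVP by 2.6 kcal/mol; this step is itself among the 65 steps counted.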